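Let us put both reactions on the board and read what is drawn. On one side we have the diene `[CH2:3]=[CH:2]/[CH:1]=[CH:5]/OC`, on the other the diene `[CH2:3]=[CH:2]/[CH:1]=[CH:5]/C`, and each meets the same nitro compound, `C/[CH:8]=[CH:7]/[N+](=O)[O-]`. The two reactions differ in one group, the one on C5: methoxy in the methoxy member, methyl in the methyl member. C5 is an end of the diene and gains a bond, as C5-C7 forms. The varied group therefore sits directly on a reacting atom. C7 carries the nitro group and C8 carries a methyl group. C3 is the methylene end of the diene, and C3-C8 forms as well. The reacting atoms form a ring of six atoms at the transition state, endo in both members.

From the structures one would expect the group on C5 to decide the difference. The forecaster reasoned that a methoxy group should raise the diene's filled orbital by much more than a methyl group would. The forecaster expected a smaller gap to the empty orbital of the nitro partner with methoxy. The forecaster mistakenly reasoned that methoxy would also concentrate density on C5, with methyl doing the same only faintly (a donor on C5 in fact pushes density towards the far end of the diene, C3). The forecaster judged this electronic advantage decisive. The forecaster expected the methoxy member to have the lower barrier and guessed a figure for the gap.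

Now the energies. Barriers are counted from the separated molecules; unless something else is named they are given in electronic energy, in the gas phase, at ωB97M-V/def2-TZVP//B3LYP-D3(BJ)/def2-SVP. The blind forecast that the methoxy member would have the lower barrier holds: the barrier in electronic energy above the separated molecules at ωB97M-V/def2-TZVP//B3LYP-D3(BJ)/def2-SVP in the gas phase for the methyl member, 16.8 kcal/mol, is higher than that for the methoxy member, 14.4 kcal/mol. The blind forecast of 3.0 kcal/mol for the gap by which the methoxy member would lie below the other, both barriers taken in electronic energy above the separated molecules at ωB97M-V/def2-TZVP//B3LYP-D3(BJ)/def2-SVP in the gas phase, came out 0.6 kcal/mol too large, which counts as a hit. Going from one member to the other, the barrier in electronic energy above the separated molecules at ωB97M-V/def2-TZVP//B3LYP-D3(BJ)/def2-SVP in the gas phase of the methyl member lies 2.4 kcal/mol above that of the methoxy member.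

We turn to the transition states. The varied group stands on C5. The bond to ask about now is C5-C7. C5-C7 at the transition state of the methoxy member, 2.63 Å, is longer than that bond at the transition state of the methyl member, 2.54 Å. Next, bond orders. Bond orders are Wiberg bond orders in the IAO basis, at B3LYP-D3(BJ)/def2-SVP. The share of its change in bond order that C5-C7 has made at the transition state of the methyl member, 22%, is larger than that at the transition state of the methoxy member, 16%.

Now the other new bond, at the methylene end. The optimised structures have a C3-C8 distance of 2.01 Å at the transition state of the methoxy member and a C3-C8 distance of 2.04 Å at the transition state of the methyl member. The share of its change in bond order that C3-C8 has made at the transition state of the methoxy member, 50%, and that at the transition state of the methyl member, 48%, are about the same.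

Inside each member we can set the two new bonds side by side. At the transition state of the methoxy member, C5-C7 is less advanced than C3-C8, and at the transition state of the methyl member, C3-C8 is further along than C5-C7. On the position along the path, the transition state is early in both members.

Where does the step end? The reaction energy in electronic energy between the separate, relaxed molecules of the two sides at ωB97M-V/def2-TZVP//B3LYP-D3(BJ)/def2-SVP in the gas phase for the methoxy member, -41.8 kcal/mol, is higher than that for the methyl member, -46.4 kcal/mol.

Does the C5-C7 distance at the transition state go along with the barrier in this pair?

In this pair the lower barrier in electronic energy above the separated molecules at ωB97M-V/def2-TZVP//B3LYP-D3(BJ)/def2-SVP in the gas phase goes with the longer C5-C7 distance at the transition state.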